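Across `CC[C:3](C)=[C:8]=O.CC[C:5](C)=[C:9]=O>>CC[C@@:3]1(C)[C:8](=O)[C@@:5](C)(CC)[C:9]1=O`, the bonds to be made are C3-C9 and C8-C5, while C3-C8 drops to a single bond and C5-C9 drops to a single bond. The step drawn here, read from left to right, is a [2+2] cycloaddition of two ketenes to a cyclobutane-1,3-dione.

The two molecules on the left are one compound, `CCC(C)=C=O`, told apart by their labels as `CC[C:3](C)=[C:8]=O` and `CC[C:5](C)=[C:9]=O`. In the first of these, C8 is the central carbon of the ketene, with a double bond to C3 on one side and a double bond to oxygen on the other; C9 has that place in the second molecule, doubly bonded to C5. C3 bears a methyl and an ethyl group, and C5 bears the same pair. Each new bond joins the alkyl-bearing carbon of one ketene to the central carbon of the other. No atom on either side carries a formal charge. The right side is a single molecule, `CC[C@@:3]1(C)[C:8](=O)[C@@:5](C)(CC)[C:9]1=O`, with a four-membered ring made of carbon atoms alone. Its ring atoms are C3, C8, C5 and C9, in that sequence. C8 and C9 are the two carbonyl carbons of the dione, and each is bonded to both C3 and C5. C3 and C5 are quaternary centres, and the drawing fixes a configuration at each.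

In this class two molecules become one; each reaction energy is the difference between the separate, relaxed molecules of the two sides: what the product side has, less what the reactant side has; energies, geometries and harmonic frequencies alike come from B3LYP-D3(BJ)/def2-SVP, gas phase; free energies are for ideal gases at 298.15 K, each species at 1 atm. For this step the calculation gives a reaction energy of -33.7 kcal/mol in electronic energy and of -16.0 kcal/mol in free energy: its correction is +17.7 kcal/mol. By itself the entropy term is +15.3 kcal/mol: of two molecules' translation and rotation only one molecule's is left in the product; beside the entropy term stands +2.4 kcal/mol of zero-point energy and thermal enthalpy. Whatever the class, over 22,021 computed steps in which two molecules become one, the largest with 28 non-hydrogen atoms, around a median of +18.1 kcal/mol, four in five of the corrections lie from +16.1 kcal/mol to +19.7 kcal/mol; so a step of no known class is estimated by its electronic reaction energy plus 18.1 kcal/mol, with 2.0 kcal/mol as the margin. The margin is too narrow for some kinds of joining, though, whose correction is only about 15 kcal/mol. Among 52 counted steps of this class the median correction is +16.6 kcal/mol; +15.8 kcal/mol to +17.3 kcal/mol holds four in five; the step told here stands over that range. The finer rule puts the reaction energy in free energy of a further step of the class at its electronic reaction energy plus 16.6 kcal/mol, margin 0.8 kcal/mol, that range's farthest reach from its median; neither margin says how accurate a reaction energy is at this level: each measures the spread of the correction. The coarser rule, worked on this step, gives -15.6 kcal/mol where the calculation has -16.0 kcal/mol: 0.4 kcal/mol apart, inside the coarser rule's margin of 2.0 kcal/mol. With the class known, -33.7 kcal/mol plus 16.6 kcal/mol comes to -17.1 kcal/mol, which leaves 1.1 kcal/mol to the computed -16.0 kcal/mol, outside the class's margin of 0.8 kcal/mol; the nearer estimate is the coarser one.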